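Which groups sit at the reacting atoms in `C[C:7]#[N+:1][O-:8].C[C@@H](Br)[CH:3]=[O:5]>>C[C@@H](Br)[C@@H:3]1[O:8][N:1]=[C:7](C)[O:5]1`? The step drawn here, read from left to right, is a 1,3-dipolar cycloaddition of a nitrile oxide to a carbonyl group.

The nitrile oxide carries a methyl group on C7, and its chain runs C7, N1, O8, with a formal positive charge on N1 and a formal negative charge on O8. The aldehyde has one hydrogen on C3, and the carbon next to C3 bears bromine, a methyl group and a hydrogen.

Which bonds change between these atoms? Two bonds form, C7-O5 and O8-C3. C7-N1, triple in the nitrile oxide, is a double bond in the product, and O5-C3 drops to a single bond.

What does the product hold? A five-membered ring of C3, O8, N1, C7 and O5, with no formal charge on N1 or O8. C3 is a stereocentre there, bearing hydrogen, O5, O8 and the bromine-bearing carbon.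

Every barrier is taken from the separated molecules; one level serves throughout, B3LYP-D3(BJ)/def2-SVP, and the energies are electronic; a solvent model enters by single points alone, on the geometries optimised in the gas phase. From the gas phase to a conductor-like polarizable continuum model of toluene this step's barrier goes from 6.9 kcal/mol to 8.3 kcal/mol: the change of medium shifts the barrier by +1.4 kcal/mol. Across the 72 steps counted in this class, this change of medium moves the barrier by +1.5 kcal/mol in the median; +1.2 kcal/mol to +1.9 kcal/mol covers eight of ten steps; this step is one of the counted; it lies within that span. With a further step of the class in view, the estimate of the barrier in the conductor-like model of toluene is the value in the gas phase plus 1.5 kcal/mol; the margin on that is 0.4 kcal/mol (so far does the span reach from its median); what the margin covers is the shift's spread among the counted steps, not a model's error. This step's barrier by the rule is 6.9 kcal/mol plus 1.5 kcal/mol, which is 8.4 kcal/mol, and the calculation in the conductor-like model of toluene has 8.3 kcal/mol, so that 0.1 kcal/mol lies between the two, inside the margin; with nothing added the gap would be 1.4 kcal/mol.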